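How far does the barrier of the step `N#CC[C@H]1C[C@@H:3]2[N:5]=[N:1][C@H:7]1[CH:2]=[N:6]2>>N#CC[C@H]1C[CH:3]=[N:6][CH:2]=[CH:7]1.[N:1]#[N:5]` differ from one level of theory to another?

No new bond has to be made between atoms that were apart: C7-N1 breaks and N5-C3 breaks. In the reactant, C3 and C7 are the two bridgeheads of a bicycle with three bridges of two atoms each: N1 and N5, C2 and N6, and two ring carbons, of which the one next to C7 carries the cyanomethyl group. N1-N5 rises to a triple bond and leaves as dinitrogen. In what stays behind, C7-C2 rises to a double bond, C3-N6 rises to a double bond, and N6-C2 drops to a single bond. The product keeps a ring of six atoms.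

The step drawn here, read from left to right, is a retro-Diels-Alder loss of dinitrogen from the bridged adduct of an azine and an alkene or allene.

The saddle point and the minima on both sides were optimised at B3LYP-D3(BJ)/def2-SVP in the gas phase, and each other level here is a single point on those geometries. How high is the barrier at the geometry's own level, what does each other level give, and how far does each stand from the first value? For the energies, unless the sentence names something else, read every energy as electronic energy at B3LYP-D3(BJ)/def2-SVP in the gas phase and every barrier as measured from the reactant at its lowest located minimum.

The step has a barrier that comes to 7.8 kcal/mol in electronic energy above the reactant at its lowest located minimum at B3LYP-D3(BJ)/def2-SVP in the gas phase. The first single point brings a barrier that comes to 7.2 kcal/mol in electronic energy above the reactant at its lowest located minimum at B3LYP/6-31G(d)//B3LYP-D3(BJ)/def2-SVP in the gas phase. On the same basis set, the next one brings a barrier that comes to 7.6 kcal/mol in electronic energy above the reactant at its lowest located minimum at B3LYP-D3(BJ)/6-31G(d)//B3LYP-D3(BJ)/def2-SVP in the gas phase. Another functional with another basis set has a barrier that comes to 9.7 kcal/mol in electronic energy above the reactant at its lowest located minimum at M06-2X/def2-TZVP//B3LYP-D3(BJ)/def2-SVP in the gas phase. A third functional, on the basis set of the geometry, has a barrier that comes to 12.7 kcal/mol in electronic energy above the reactant at its lowest located minimum at ωB97X-D/def2-SVP//B3LYP-D3(BJ)/def2-SVP in the gas phase.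

Now the reaction energies, for the same step and in the same order of levels. The starting value is a reaction energy of -31.6 kcal/mol in electronic energy between the separate, relaxed molecules of the two sides at B3LYP-D3(BJ)/def2-SVP in the gas phase. The two single points on the shared basis set bring a reaction energy of -34.4 kcal/mol in electronic energy between the separate, relaxed molecules of the two sides at B3LYP/6-31G(d)//B3LYP-D3(BJ)/def2-SVP in the gas phase and a reaction energy of -29.6 kcal/mol in electronic energy between the separate, relaxed molecules of the two sides at B3LYP-D3(BJ)/6-31G(d)//B3LYP-D3(BJ)/def2-SVP in the gas phase. The remaining two levels bring a reaction energy of -36.7 kcal/mol in electronic energy between the separate, relaxed molecules of the two sides at M06-2X/def2-TZVP//B3LYP-D3(BJ)/def2-SVP in the gas phase and a reaction energy of -30.1 kcal/mol in electronic energy between the separate, relaxed molecules of the two sides at ωB97X-D/def2-SVP//B3LYP-D3(BJ)/def2-SVP in the gas phase.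

What remains is the shift of each single point against the geometry's own level, in that order again. For the first single point, going from B3LYP-D3(BJ)/def2-SVP to B3LYP/6-31G(d)//B3LYP-D3(BJ)/def2-SVP, in electronic energy in the gas phase, moves the barrier, counted from the reactant at its lowest located minimum, by 0.6 kcal/mol: the two values count as about the same. For the second, going from B3LYP-D3(BJ)/def2-SVP to B3LYP-D3(BJ)/6-31G(d)//B3LYP-D3(BJ)/def2-SVP, in electronic energy in the gas phase, moves the barrier, counted from the reactant at its lowest located minimum, by 0.2 kcal/mol: the two values count as about the same. For the third, going from B3LYP-D3(BJ)/def2-SVP to M06-2X/def2-TZVP//B3LYP-D3(BJ)/def2-SVP, in electronic energy in the gas phase, raises the barrier, counted from the reactant at its lowest located minimum, by 1.9 kcal/mol. For the fourth, going from B3LYP-D3(BJ)/def2-SVP to ωB97X-D/def2-SVP//B3LYP-D3(BJ)/def2-SVP, in electronic energy in the gas phase, raises the barrier, counted from the reactant at its lowest located minimum, by 4.9 kcal/mol.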